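The question is how high the barrier of the step `Br[C@@H:9]1[CH:5]=[CH:4][CH2:6]1>>Br/[CH:9]=[CH:5]/[CH:4]=[CH2:6]` is.

The reactant is a cyclobutene with one bromine substituent. The bromine sits on C9, the one ring carbon that carries a substituent. C9 also bears one hydrogen and is a stereocentre as drawn, with four different groups on it. Next to C9 stand C5 and C6. C5 is an alkene carbon with one hydrogen, joined by the double bond of the ring to C4, which also has one hydrogen. C6 is the methylene carbon of the ring, joined to C4 and to C9. The ring as drawn has four atoms, with one double bond and three single bonds.

The product has no ring. It is an open chain of the same carbons in the order C9, C5, C4, C6, with the bromine on C9 at one end and a methylene end at C6. The bromine stays on C9 on both sides of the arrow, and each carbon keeps its hydrogens. The one bond that breaks is C9-C6, which joins the two saturated ring carbons and lies across the ring from C5-C4. No bond forms between atoms that were apart in the reactant. The product has C9-C5 and C4-C6 as its double bonds, linked by C5-C4 as a single bond. It is drawn with the bromine and C4 on opposite sides of the C9-C5 double bond, and C9 is a stereocentre no longer. The step is thus a ring opening: a cyclobutene becomes a diene with bromine at one end of the chain.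

Each number in a solvent rests on single points at the gas-phase geometries, in electronic energy at B3LYP-D3(BJ)/def2-SVP, and is set against the gas phase; the barrier is counted from the minimum at the reactant end of the path; up to 0.5 kcal/mol counts as about the same. For this ring opening the calculation finds a barrier of 31.1 kcal/mol in the gas phase. Acetonitrile raises the barrier by 0.5 kcal/mol in the conductor-like model and raises it by 1.2 kcal/mol in SMD: the first counts as about the same as in the gas phase. Toluene raises the barrier by 0.3 kcal/mol in the conductor-like model and raises it by 0.9 kcal/mol in SMD: the first counts as about the same as in the gas phase. In the conductor-like model the barrier comes out about the same in acetonitrile and in toluene: 0.2 kcal/mol apart. By charge is meant the IAO charge. The labelled atoms are the carbons C9, C5, C4 and C6, the ring carbons of the reactant as drawn: C9-C6 breaks, C9-C5 and C4-C6 each rise to a double bond, and C5-C4 drops to a single bond. At the transition state the labelled atoms bear about as much charge, signs aside, as at the reactant end of the path. Of every 100 steps computed alike whose labelled atoms bear about as much charge, signs aside, at the transition state, acetonitrile in the conductor-like model lowers the barrier in 51, leaves it about the same in 33 and raises it in 16: this step is one of the 33 with about the same barrier; in SMD acetonitrile raises this step's barrier.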